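The bonds to be made and broken can be read off the labels of `C[C:6](=O)[O:2][C:8](=O)[O:4]O>>C[C:6](=O)[O:4]O.O=[C:8]=[O:2]`: C6-O4 has to form, and C6-O2 and C8-O4 have to break. By its class are meant the steps of two public data sets, computed anew, that share its pattern of bonds formed, broken and changed in order between the same elements.

Take the reactant first. `C[C:6](=O)[O:2][C:8](=O)[O:4]O` is an open chain with two carbonyl carbons, C6 and C8, joined through the single oxygen O2. C6 carries a methyl group and its carbonyl oxygen, so it is the carbon of an acetyl group. C8 carries its own carbonyl oxygen and is also bonded to O4. O4 is a peroxide oxygen: its second bond goes to an unlabelled oxygen that bears the only acidic hydrogen in the molecule. That oxygen-oxygen bond is on neither list of changes, and the hydrogen stays where it is drawn. The methyl group and both carbonyl oxygens also keep their places.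

So this is a plain count of two single bonds that break and one that forms, with every change at C6 or C8. O4 starts on C8 and ends on C6, while O2 starts on both carbons and ends on C8 alone. In the same step, C8-O2 rises to a double bond. At the saddle point, the reacting atoms C6, O2, C8 and O4 form a ring of four atoms.

One molecule goes in and two come out. `C[C:6](=O)[O:4]O` is peracetic acid, and what is new in it is the link from the acetyl carbon C6 to O4, which still bears its hydroxyl oxygen. `O=[C:8]=[O:2]` is carbon dioxide, with C8 now bearing two double bonds to oxygen, one of them to O2.

Both barriers are electronic energies in the gas phase, counted from the minimum at the reactant end of the path, on geometries from B3LYP-D3(BJ)/def2-SVP. -2.8 kcal/mol: by so much this step's barrier moves from M06-2X/def2-TZVP, 37.4 kcal/mol, to ωB97M-V/def2-TZVP, 34.6 kcal/mol. In its class, 112 steps computed alike, the same change comes to -3.6 kcal/mol in the median and to between -5.0 kcal/mol and -2.8 kcal/mol in eight of ten: this step lies at the upper edge of that span. What to allow for on a next step of this class computed alike: 1.4 kcal/mol around the barrier at M06-2X/def2-TZVP with the class's median added, as in eight of ten or more of these steps. This step's own sum, 33.8 kcal/mol, misses its barrier at ωB97M-V/def2-TZVP by 0.8 kcal/mol: within the allowance; without the median added the miss is 2.8 kcal/mol; this step is one of the 112 steps counted.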